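`COC(=O)c1ccc([C@@:6]2(C)[CH:8]=[CH:9][O:3]2)cc1>>COC(=O)c1ccc(/[C:6](C)=[CH:8]\[CH:9]=[O:3])cc1`

`C[C@@:6]1(C(F)F)[CH:8]=[CH:9][O:3]1>>C/[C:6](C(F)F)=[CH:8]/[CH:9]=[O:3]`

Read from left to right, both reactions drawn here are of one class: each is a four-electron ring opening of a 2H-oxete.

What stays the same in both reactions is the core: a four-membered ring of O3, C6, C8 and C9, with a double bond between C8 and C9 and a methyl group on C6. O3 links C9 to C6, which makes the ring a cyclic enol ether. C8 and C9 each carry one hydrogen, and C6 carries none.

The bond changes are also shared. O3-C6 breaks and the ring opens. O3-C9 rises to a double bond, C8-C6 rises to a double bond, and C9-C8 drops to a single bond. No new bond forms between atoms that were apart.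

One group differs, and it stands directly on C6, the atom that loses its bond to O3. In the 4-(methoxycarbonyl)phenyl member, C6 carries a benzene ring, and the ester group sits at the para position of that ring, away from the reacting atoms. In the difluoromethyl member, C6 carries a carbon bearing two fluorines and one hydrogen.

Each product is an open-chain unsaturated aldehyde. C9 is the aldehyde carbon, with O3 as its carbonyl oxygen, and C6 keeps the methyl group and the changed group. C6 is drawn as a stereocentre in each reactant. In each product it is an alkene carbon, and the alkene is drawn as one defined isomer.

The barriers are given at B3LYP-D3(BJ)/def2-SVP, in the gas phase, all of them; two barriers that lie 1.0 kcal/mol or less apart count as too close to call; one set of geometries, from B3LYP-D3(BJ)/def2-SVP, serves both kinds of energy, and the harmonic frequencies come from there too; the two barriers have the same kind of zero: the reactant at its lowest located minimum; for the free energies every molecule counts as an ideal gas at 1 atm and 298.15 K.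

The 4-(methoxycarbonyl)phenyl member comes to a barrier of 21.9 kcal/mol in electronic energy, the difluoromethyl member to one of 24.8 kcal/mol; the gap is 2.9 kcal/mol, and the lower barrier is the 4-(methoxycarbonyl)phenyl member's.

In free energy, the 4-(methoxycarbonyl)phenyl member has a barrier of 20.0 kcal/mol and the difluoromethyl member one of 22.0 kcal/mol: the 4-(methoxycarbonyl)phenyl member has the lower barrier, by 2.0 kcal/mol.

The barriers move by -1.9 kcal/mol for the 4-(methoxycarbonyl)phenyl member and by -2.8 kcal/mol for the difluoromethyl member between electronic energy and free energy; the gap, the difluoromethyl member's barrier less the 4-(methoxycarbonyl)phenyl member's, goes from +2.9 kcal/mol to +2.0 kcal/mol: a move of 0.9 kcal/mol.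

Across 368 counted pairs of 264 reactions in this class, barriers move by 1.9 kcal/mol in the median, gaps by 0.4 kcal/mol, each taken without its sign; in eight of ten pairs the gap moves by 1.0 kcal/mol at most; among the 296 pairs with a called gap in electronic energy the order is the same in free energy for 282, the other way round for none and too close to call for 14; this pair is among those counted.

When a further pair of the class is taken up, the gap in electronic energy carries over to free energy as it is, within 1.0 kcal/mol in eight cases of ten; a barrier by itself moves by 1.9 kcal/mol in the median, at least twice as far as a gap (0.4 kcal/mol); these numbers leave aside how near the harmonic treatment comes to the truth.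

Worked on this pair: a move of 0.9 kcal/mol, within the allowance of 1.0 kcal/mol; and the order stands: the lower barrier is the 4-(methoxycarbonyl)phenyl member's in electronic energy and in free energy.

How often such an estimate holds was counted on some computed cases of the class; for further cases it may hold less often.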